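`N#Cc1cccc([C:9]#[N+:1][CH2-:5])c1.Fc1cc(F)cc([C:7]#[N:3])c1`

Two bonds have to be made, C9-C7 and C5-N3, and none is drawn as broken in the reaction `N#Cc1cccc([C:9]#[N+:1][CH2-:5])c1.Fc1cc(F)cc([C:7]#[N:3])c1>>N#Cc1cccc([C:9]2=[N:1][CH2:5][N:3]=[C:7]2c2cc(F)cc(F)c2)c1`. As drawn, from left to right, this step is a 1,3-dipolar cycloaddition of a nitrile ylide to a cyano group. The ylide carries a formal positive charge on N1 and a formal negative charge on C5, a methylene carbon with two hydrogens. Its chain runs C9, N1, C5, with a triple bond drawn between C9 and N1 and a single bond between N1 and C5. C9 bears a phenyl ring with a second cyano group meta to it. In the other molecule, C7 is triple-bonded to N3 and attached to a phenyl ring with fluorine atoms on both positions meta to C7. The new bond C9-C7 joins the two carbons that bear the aryl rings, and the new bond C5-N3 joins the methylene end of the ylide to the nitrogen of the cyano group. In the product, C7-N3 is drawn as a double bond, and the link between C9 and N1 is drawn as a double bond as well. The drawing of the product has no formal charges on N1 and C5, and C5 stands as a methylene group between the two nitrogens, N1 and N3. The product ring has five atoms: C9, N1, C5, N3 and C7. As its zero a barrier has the separated molecules; one level serves throughout, B3LYP-D3(BJ)/def2-SVP, and the energies are electronic; no structure was relaxed in a solvent model: each such model acts on the gas-phase geometries as they are. The barrier of this step is 2.8 kcal/mol in the gas phase, 4.2 kcal/mol in a conductor-like polarizable continuum model of acetonitrile: a change of +1.4 kcal/mol. Taking the 34 counted steps of the class together, a median shift of +2.0 kcal/mol is found, and a span of +0.4 kcal/mol to +3.8 kcal/mol for eight of ten; this step, itself counted, lies within that span. If a further step of this class is in question, the class's rule gives that step's barrier in the conductor-like model of acetonitrile as the one in the gas phase plus 2.0 kcal/mol, plus or minus 1.8 kcal/mol, the span's greatest distance from the median; that margin is on the change of medium alone; with 1.8 kcal/mol of margin on 2.0 kcal/mol, eight cases of ten share the sign of the shift, while its size runs from +0.4 kcal/mol to +3.8 kcal/mol: which way is settled, how far is not. Carried out on this step, the rule gives 2.8 kcal/mol plus 2.0 kcal/mol, that is 4.8 kcal/mol, and the calculation in the conductor-like model of acetonitrile has 4.2 kcal/mol, and that leaves 0.6 kcal/mol, inside the margin; without the 2.0 kcal/mol of the rule the gap is 1.4 kcal/mol.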